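Start with what the drawing settles and nothing else. `Clc1ccc([N:9]=[N+:4]=[N-:2])cc1.c1coc([C:7]#[CH:3])n1>>Clc1ccc(-[n:9]2[n:4][n:2][cH:3][c:7]2-c2ncco2)cc1` is the reaction as drawn: the azide `[N-:2]=[N+:4]=[N:9]c1ccc(Cl)cc1` meets the alkyne `[CH:3]#[C:7]c1ncco1`. Two bonds form, N9-C7 and N2-C3, and a ring of five atoms closes. N9 is the azide nitrogen that carries the 4-chlorophenyl group, and N2 is the terminal nitrogen of the azide. C3 is the alkyne carbon with the hydrogen, and C7 is the alkyne carbon with the oxazole ring. In the second member a methyl group stands on N9, as in `CN=[N+]=[N-]`, and the alkyne stays the same. The one change sits directly on an atom that gains a bond, and that atom's new neighbour is C7 with its oxazole ring.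

What should that change do? The forecaster reasoned that the aryl ring would give up part of its conjugation with the azide on the way to the transition state. It expected the ring to twist away from the oxazole on C7, at a further cost in energy. The forecaster thought that the methyl group would carry neither penalty. The forecaster concluded that the methyl member would have the lower barrier.

The level is ωB97M-V/def2-TZVP//B3LYP-D3(BJ)/def2-SVP in the gas phase, the energies are given in electronic energy and a barrier is counted from the separated molecules, unless something else is named. The blind forecast that the methyl member would have the lower barrier holds: the barrier in electronic energy above the separated molecules at ωB97M-V/def2-TZVP//B3LYP-D3(BJ)/def2-SVP in the gas phase for the methyl member, 16.4 kcal/mol, is lower than that for the 4-chlorophenyl member, 18.2 kcal/mol. As for the size of the gap, the blind forecast of 1.5 kcal/mol for the gap by which the methyl member would lie below the other, both barriers taken in electronic energy above the separated molecules at ωB97M-V/def2-TZVP//B3LYP-D3(BJ)/def2-SVP in the gas phase, came out 0.3 kcal/mol too small, which counts as a hit. With the methyl group exchanged for the 4-chlorophenyl group on N9, the barrier in electronic energy above the separated molecules at ωB97M-V/def2-TZVP//B3LYP-D3(BJ)/def2-SVP in the gas phase of the 4-chlorophenyl member lies 1.8 kcal/mol above that of the methyl member.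

A gap in energy names no bond. What has to be known next is how each new bond stands at the transition state. The changed group stands on N9. The bond to ask about next is N9-C7. N9-C7 at the transition state of the 4-chlorophenyl member, 2.28 Å, is longer than that bond at the transition state of the methyl member, 2.20 Å. What of the other new bond, at the opposite end of the azide? N2-C3 at the transition state of the 4-chlorophenyl member, 2.06 Å, is shorter than that bond at the transition state of the methyl member, 2.17 Å. Inside the 4-chlorophenyl member, N9-C7 at the transition state of the 4-chlorophenyl member, 2.28 Å, is longer than N2-C3, 2.06 Å.

Lengths alone leave a question open, and a second measure is needed beside them. Bond orders are Wiberg bond orders in the IAO basis, at B3LYP-D3(BJ)/def2-SVP. How far have the two new bonds come? The mean share of their change in bond order that the two forming bonds have made at the transition state of the methyl member, 21%, and that at the transition state of the 4-chlorophenyl member, 22%, are about the same. The transition state is early in both members. How evenly do they share that change? The synchronicity at the transition state of the 4-chlorophenyl member, 0.82, is smaller than that at the transition state of the methyl member, 1.00. At the transition state of the methyl member, N2-C3 and N9-C7 are about equally far along.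

Where does the step end, once the ring is closed? The reaction energy in electronic energy between the separate, relaxed molecules of the two sides at ωB97M-V/def2-TZVP//B3LYP-D3(BJ)/def2-SVP in the gas phase for the 4-chlorophenyl member, -72.8 kcal/mol, is higher than that for the methyl member, -80.1 kcal/mol. One more pair of barriers remains, from the method that supplied the geometries. The barrier in electronic energy above the separated molecules at B3LYP-D3(BJ)/def2-SVP in the gas phase for the methyl member, 10.2 kcal/mol, is lower than that for the 4-chlorophenyl member, 12.2 kcal/mol.

And the N2-C3 distance at the transition state, set beside the barrier? In this pair the lower barrier in electronic energy above the separated molecules at ωB97M-V/def2-TZVP//B3LYP-D3(BJ)/def2-SVP in the gas phase goes with the longer N2-C3 distance at the transition state.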